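Notes to self on the boat-path rearrangement of the trifluoroacetyl diene. What the forecaster could see: the drawn reactant `C[C@@:6](C(=O)C(F)(F)F)([CH2:4][CH:2]=[CH2:7])[CH:1]=[CH2:5]`, the drawn product `C/[C:6](C(=O)C(F)(F)F)=[CH:1]\[CH2:5][CH2:7][CH:2]=[CH2:4]`, the bonds that change, the method and the medium. What stayed hidden from it: every energy, every distance and every bond order of the calculation.

Reading the drawings is simple enough. C6 is a quaternary carbon that carries a methyl group, the trifluoroacetyl group, the allyl arm that starts at C4, and the vinyl group made of C1 and C5. C4-C6 breaks. C7-C5 forms between the two terminal alkene carbons. C2-C4 rises to a double bond and C6-C1 rises to a double bond, while C7-C2 drops to a single bond and C1-C5 drops to a single bond. At the transition state the reacting atoms form a ring of six atoms, and the path in question is the boat, s-cis one. In the product the new alkene at C6 stands next to the ketone.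

Now the forecast, kept short. The forecaster reasoned that a chair version of the parent shift would set the baseline for the barrier. It reasoned that the carbonyl could stabilise radical character growing on C6 as the old bond stretches, and that this would take something off the baseline. The forecaster thought the release of the quaternary centre would take off a bit more. It expected the boat arrangement to cost extra, and it expected the s-cis placement of the trifluoroacetyl group near the ring to add to that cost. For the geometry, the forecaster argued that the conjugated product should pull the forming bond toward an earlier stage, so the breaking bond should be the more advanced of the two. The forecaster pictured a somewhat dissociative saddle point with both distances stretched, and it guessed the breaking bond as the longer one. On the position along the path, the forecaster judged that both bonds would sit around the midpoint between bonded and separated, so its guess was central.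

On to the computed geometry, starting with the new bond. The optimised saddle point has a C7-C5 distance of 2.42 Å at the transition state, against a C7-C5 distance of 1.55 Å at the product end of the path. The blind forecast of 2.15 Å for C7-C5 at the transition state was 0.27 Å too short. The old bond starts from a C4-C6 distance of 1.58 Å at the reactant end of the path, and the structure at the top of the path shows a C4-C6 distance of 2.38 Å at the transition state. For this second distance, the forecast of 2.25 Å for C4-C6 was 0.13 Å too short, which counts as a hit. Side by side, C7-C5 at the transition state, 2.42 Å, is longer than C4-C6, 2.38 Å.

Next question: how far has each bond come? A convention to fix beforehand: charges are IAO charges and bond orders are Wiberg bond orders in the IAO basis, at B3LYP-D3(BJ)/def2-SVP. The calculation finds C7-C5 with a bond order of 0.28 at the transition state and C4-C6 with a bond order of 0.29. In terms of progress, C7-C5 stands at 28% of its change in bond order, and C4-C6 stands at 68% of its change in bond order. On average the two forming and breaking bonds stand at 48% of their change in bond order. Also worth writing down is a synchronicity of 0.59 at the transition state, and the path has a single stage. As to where the saddle point lies along the path, the blind forecast that the transition state would be central holds: the transition state is central.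

Energies come at the end. Convention for these notes: the level is ωB97M-V/def2-TZVP//B3LYP-D3(BJ)/def2-SVP in the gas phase and the energies are given in free energy (harmonic, 1 atm), unless something else is named; a barrier is counted from the minimum at the reactant end of the path. Between the two end points the calculation gives a reaction energy in free energy (harmonic, 1 atm) between the minima at the two ends of the path at ωB97M-V/def2-TZVP//B3LYP-D3(BJ)/def2-SVP in the gas phase that comes to -6.5 kcal/mol. The climb itself comes out as a barrier in free energy (harmonic, 1 atm) above the minimum at the reactant end of the path at ωB97M-V/def2-TZVP//B3LYP-D3(BJ)/def2-SVP in the gas phase that comes to 40.2 kcal/mol. The blind forecast of 35.0 kcal/mol for the barrier in free energy (harmonic, 1 atm) above the minimum at the reactant end of the path at ωB97M-V/def2-TZVP//B3LYP-D3(BJ)/def2-SVP in the gas phase was 5.2 kcal/mol too low.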